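In `CCC[C:4]#[N+:6][S-:7].C[C:5](C)=[N:3]C(F)(F)F>>CCC[C:4]1=[N:6][S:7][N:3](C(F)(F)F)[C:5]1(C)C` two bonds have to be made, C4-C5 and S7-N3. C4-N6 is drawn triple on the left and double on the right, and C5-N3 drops to a single bond.

As drawn, from left to right, this step is a 1,3-dipolar cycloaddition of a nitrile sulfide to an imine. This way round is one of two ways in which these two partners could add; calculation alone does not settle which way such partners take in an experiment.

Which atoms come from which molecule, and what do they carry? Partner A is `CCC[C:4]#[N+:6][S-:7]`, which bears C4, N6 and S7, and partner B is `C[C:5](C)=[N:3]C(F)(F)F`, which bears N3 and C5. A propyl chain sits on C4, two methyl groups sit on C5, and a trifluoromethyl group sits on N3. The product as drawn holds a five-membered ring.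

Which partner gives electrons as the two approach? Two pairings of frontier orbitals are open here, and the gap from the HOMO of partner B to the LUMO of partner A at B3LYP-D3(BJ)/def2-SVP, 7.5 eV, is larger than the gap from the HOMO of partner A to the LUMO of partner B at B3LYP-D3(BJ)/def2-SVP, 4.5 eV. Here the charges are IAO charges and the bond orders are of Wiberg's kind, in the IAO basis, at B3LYP-D3(BJ)/def2-SVP. In the calculation, partner A has given up 0.19 e of charge at the transition state, and partner B has taken up 0.19 e of charge at the transition state.

How long are the new bonds at the saddle point? The optimised structure has C4-C5 at 2.07 Å and S7-N3 at 2.55 Å at the transition state. The finished ring carries C4-C5 at 1.55 Å at the product end of the path and S7-N3 at 1.77 Å.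

How much bonding do those distances hold? The new links stand at C4-C5 with a bond order of 0.39 at the transition state and S7-N3 with a bond order of 0.27, while the links already present stand at C4-N6 with a bond order of 2.05 and C5-N3 with a bond order of 1.45. Measured against the whole change, C4-C5 has made 42% of its change in bond order, and S7-N3 has made 30% of its change in bond order.

Where between the two sides does this structure lie? The saddle point is early, and the two forming bonds have made 36% of their change in bond order on average at the transition state.

Does any intermediate stand between the two sides? Along the path the bonds change in one stage.

How high is the climb to this saddle point? For the energies, here the level is ωB97M-V/def2-TZVP//B3LYP-D3(BJ)/def2-SVP in the gas phase, energies are told in free energy (harmonic, 1 atm) and a barrier is measured from the separated molecules, save where something else is named. The calculation arrives at a barrier of 32.9 kcal/mol at ωB97M-V/def2-TZVP//B3LYP-D3(BJ)/def2-SVP in the gas phase, in free energy (harmonic, 1 atm), above the separated molecules.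

And where does the step end? The two sides stand apart by a reaction energy of -12.9 kcal/mol at ωB97M-V/def2-TZVP//B3LYP-D3(BJ)/def2-SVP in the gas phase, in free energy (harmonic, 1 atm), between the separate, relaxed molecules of the two sides.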